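We begin with the step as drawn: `C[C@H]1OC2(CCN(C)CC2)C[C:6]1=[O:3].[IrH+:5]<-1<-2<-3<-4<-5([N:7](S(=O)(=O)c6ccc(C)cc6)CC[NH2:1]1)<-[c]1([c-]5([c]2([c]3([c]41C)C)C)C)C>>C[C@H]1OC2(CCN(C)CC2)C[C@H:6]1[OH:3].[Ir+:5]1<-2<-3<-4<-5(<-[c]6(C)[c]5([c-]2(C)[c]3([c]64C)C)C)[N:7](S(=O)(c2ccc(cc2)C)=O)CC[NH:1]1`

We start at the far end of the organic partner, at the nitrogen with its methyl group, and walk round the six-membered ring to the spiro carbon. That carbon also belongs to a five-membered ring holding one oxygen, then a carbon with a methyl group, then C6, which is doubly bonded to O3. We cross to the metal partner. At the start Ir5 bears pentamethylcyclopentadienyl and a tosylated ethylenediamine. Ir5 also holds H5, and N1 holds H1. The step is the reduction of a carbonyl group by an iridium hydride and the amine bound beside it. As drawn, C6-H5 and O3-H1 form while Ir5-H5 and N1-H1 break. Both geometries and energies come from OrbMol v2, a neural network potential. The charges drawn on the metal and on its ring cancel, and the complex is neutral. This is a single step of the cycle, from a complex taken as formed. The two molecules make up one complex at the start and at the end.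

The forecaster had the structures, the type of step, the method and a remark on the start, but no number. The forecaster took the methylated ring to push density onto Ir5, leaving H5 strongly hydridic, while the sulfonyl group on N7 drew charge through the chelate and sharpened the acidity of H1. It reasoned that H1 already held a hydrogen bond to O3 in the starting complex, which placed C6 near H5, and that a barrier counted from this bound complex stayed modest. The ring oxygen on the neighbouring carbon made the ketone fairly electrophilic, C6 was mistakenly taken to gain from going from flat to tetrahedral in its five-membered ring, where that change in fact adds eclipsing strain, and the crowding around C6 looked mild. It pictured one saddle point with hydride transfer well advanced and the proton still mostly on N1 or moving late, with H5 still far from C6 and its bond to Ir5 stretched only a little. It judged the end an unsaturated amido complex, helped by donation from N1 and perhaps by a hydrogen bond from the new hydroxyl group, and it set the loss of the metal hydride against the gain of the alcohol, for a step slightly downhill.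

Now we follow each moving hydrogen along the path. At the outset Ir5-H5 is 1.59 Å, at the top 1.90 Å. N1-H1 is 1.02 Å at the outset and 1.16 Å at the top. The hydride still bridges metal and carbon at the saddle point, nearer to carbon, while the proton is on the move. C6-H5 moves from 1.24 Å at the top to 1.10 Å at the finish. O3-H1 is 0.98 Å at the finish. No length is given for O3-H1 at the saddle point, where the method is less certain. At the top the angle Ir5-H5-C6 comes to 154°, and the angle N1-H1-O3 measures 166° at the top. We then check the carbonyl and the frame around the metal. O3-C6 stands at 1.32 Å at the top, against 1.21 Å at the outset and 1.41 Å at the finish. Ir5-N1 is 2.14 Å at the outset, 2.10 Å at the top and 1.99 Å at the finish, and Ir5-N7 is 2.13 Å at the outset, 2.09 Å at the top and 2.01 Å at the finish.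

We turn to the energies. OrbMol v2 aims to copy ωB97M-V/def2-TZVPD; a small network taught at that level on like steps corrected the electronic energies. Zero-point energy is left out of the electronic energies, while a hydrogen moves in this step. The measure is gas-phase electronic energy, from the starting form. We find a climb of 21.3 kcal/mol to the saddle point. The start is one located arrangement of the partners, in one conformer, which need not be the lowest. The end lies 6.6 kcal/mol above the start, which leaves a return barrier of 14.7 kcal/mol.

We set the forecast beside these values, energies first. For the barrier the guess was 9.0 kcal/mol, 12.3 kcal/mol too low. The forecast of -2.0 kcal/mol for the end minus the start turned out 8.6 kcal/mol too low. We take the geometry last. For C6-H5 at the saddle the guess came to 1.62 Å, 0.38 Å too long. The guess of 1.72 Å for Ir5-H5 at the saddle came out 0.18 Å too short.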